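I have one step in front of me: `COC(=O)[C@@:4]12[C@H](C(F)(F)F)C[C@@H:7]([CH:2]=[CH:8]1)[O:6][C:5]2=O>>COC(=O)[C:4]1=[CH:8][CH:2]=[CH:7]C[C@H]1C(F)(F)F.O=[C:5]=[O:6]`. The forecaster's first thought on seeing these structures was that a small molecule should leave the bicycle. As drawn, from left to right, this step is a retro-Diels-Alder loss of carbon dioxide from the bicyclic adduct of a 2-pyrone and an alkene.

I read the drawing before anything else. C4 is a bridgehead. It carries the ester group. Its other neighbours are C8, C5 and the carbon that bears the trifluoromethyl group. C5 is the lactone carbonyl carbon. O6 links C5 to C7, the second bridgehead. C7 also holds C2 and a methylene carbon. C2 and C8 share the double bond between the bridgeheads.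

I commit to the bookkeeping. C4-C5 breaks. C7-O6 breaks. Those are the two bonds that go. C4-C8 rises to a double bond. C2-C7 rises to a double bond. C8-C2 drops to a single bond. O6-C5 rises to a double bond, and the departing unit is carbon dioxide. What remains is a six-membered carbon ring with two double bonds, the ester group still on C4.

Now the forecaster's reasoning. The forecaster expected that losing so stable a small molecule would make the step strongly exothermic. It reasoned that the transition state should therefore not be late. It argued that the new ring would be a diene and no arene. It expected no sharp pull on the barrier from that ring. It pictured both bridge bonds as stretched beyond their normal lengths and still far from separated. It expected the carbon-carbon bond to be the longer of the two at the saddle point. It concluded that the transition state would be central. It guessed one figure for the barrier and one length for each of the two bonds.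

I turn to the calculation and take one item at a time. I follow the path from the reactant: the path runs in one stage. The saddle point carries a single imaginary frequency of 579i cm-1. Inside that mode I check the stretching. Of the stretching of the two breaking bonds in the imaginary mode, C4-C5 makes up 68%.

I take the carbon-carbon bond now. I read C4-C5 at 1.55 Å at the reactant end of the path, then C4-C5 at 1.89 Å at the transition state. The forecast of 2.25 Å for C4-C5 is 0.36 Å longer than the calculated value. The bridge to oxygen comes now. I read C7-O6 at 1.45 Å at the reactant end of the path, then C7-O6 at 2.09 Å at the transition state. On this distance, the forecast of 2.05 Å for C7-O6 is 0.04 Å shorter than the calculated value and counts as a hit. The forecast that the carbon-carbon bond would be the longer of the two at the saddle point does not hold: C7-O6 is the longer.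

Lengths alone leave me without a scale. Bond orders are Wiberg bond orders in the IAO basis and charges are IAO charges, at B3LYP-D3(BJ)/def2-SVP. The two breaking bonds show a C4-C5 bond order of 0.52 at the transition state and a C7-O6 bond order of 0.31. The other bonds on my list show a C4-C8 bond order of 1.23, a C2-C7 bond order of 1.38 and an O6-C5 bond order of 1.52. The alkene bridge shows a C8-C2 bond order of 1.50. On the oxygen I set a charge of -0.34 e on O6 at the reactant end of the path beside a charge of -0.42 e on O6 at the transition state. On the carbonyl carbon I set a charge of 0.51 e on C5 at the reactant end of the path beside a charge of 0.54 e on C5 at the transition state.

How far has each bond come? C4-C5 has covered 43% of the way to its product bond order. C7-O6 has covered 66% of the way to its product bond order. C7-O6 is further along than C4-C5 at the transition state. On average the two breaking bonds stand at 55% of their change in bond order at the transition state. The blind forecast that the transition state would be central holds: this is a central transition state.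

Energies remain. Unless something else is named, an energy here is an electronic energy at ωB97M-V/def2-TZVP on geometries from B3LYP-D3(BJ)/def2-SVP in the gas phase, and a barrier is counted from the reactant at its lowest located minimum. For the whole step I find a reaction energy in electronic energy between the separate, relaxed molecules of the two sides at ωB97M-V/def2-TZVP//B3LYP-D3(BJ)/def2-SVP in the gas phase that comes to -11.4 kcal/mol. The climb to the saddle point comes out as a barrier in electronic energy above the reactant at its lowest located minimum at ωB97M-V/def2-TZVP//B3LYP-D3(BJ)/def2-SVP in the gas phase that comes to 37.8 kcal/mol. The blind forecast of 33.0 kcal/mol for the barrier in electronic energy above the reactant at its lowest located minimum at ωB97M-V/def2-TZVP//B3LYP-D3(BJ)/def2-SVP in the gas phase lies 4.8 kcal/mol under the calculated value.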